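Six atoms make up the ring in which the bonds change, and the bromo member shows them as drawn: `Br[C:8]([CH:7]=[CH2:1])=[CH2:4].O=[N+]([O-])/[CH:5]=[CH:3]/C(F)(F)F>>O=[N+]([O-])[C@H:5]1[CH2:4][C:8](Br)=[CH:7][CH2:1][C@@H:3]1C(F)(F)F`. Read the labels round that ring: C1, C7, C8 and C4 belong to the diene `[CH2:1]=[CH:7][C:8](=[CH2:4])Br`, and C5 and C3 belong to its partner `O=[N+]([O-])/[CH:5]=[CH:3]/C(F)(F)F`, which carries the nitro group on C5 and the trifluoromethyl group on C3. C1-C3 forms and C4-C5 forms, and these two new bonds close the ring. C1-C7 drops to a single bond, C8-C4 drops to a single bond, C3-C5 drops to a single bond, and C7-C8 rises to a double bond.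

The partner is identical in all five members. What varies is the group on C8, an inner carbon of the diene that takes no new bond of its own. C8 is bonded directly to C4 and reaches C1 only through C7. It keeps its group in the product, a ring of six carbons with C7-C8 as its double bond. Beside the bromo diene stand `[CH2:1]=[CH:7][C:8](=[CH2:4])OC` for methoxy, `[CH2:1]=[CH:7][C:8](=[CH2:4])F` for fluoro, `[CH2:1]=[CH:7][C:8](=[CH2:4])C` for methyl and `[CH2:1]=[CH:7][C:8](=[CH2:4])Cl` for chloro. Sorted by the atom bonded to C8, bromo, fluoro and chloro each put a halogen there, methoxy puts an oxygen there, and methyl puts a carbon there.

How high is the climb to the transition state, and how much does the group on C8 move it? Here the level is ωB97M-V/def2-TZVP//B3LYP-D3(BJ)/def2-SVP in the gas phase, energies are told in electronic energy and a barrier is measured from the separated molecules, save where something else is named. The lowest barrier in electronic energy above the separated molecules at ωB97M-V/def2-TZVP//B3LYP-D3(BJ)/def2-SVP in the gas phase in the series is 11.1 kcal/mol, for the methyl member. Turning to the bromo and methoxy dienes, the barrier in electronic energy above the separated molecules at ωB97M-V/def2-TZVP//B3LYP-D3(BJ)/def2-SVP in the gas phase for the bromo member, 13.1 kcal/mol, and that for the methoxy member, 12.3 kcal/mol, are about the same. For the chloro diene the calculation gives a barrier for the chloro member of 13.2 kcal/mol in electronic energy above the separated molecules at ωB97M-V/def2-TZVP//B3LYP-D3(BJ)/def2-SVP in the gas phase. The fluoro diene carries a barrier for the fluoro member of 13.9 kcal/mol in electronic energy above the separated molecules at ωB97M-V/def2-TZVP//B3LYP-D3(BJ)/def2-SVP in the gas phase. Across the five, that spans a range of 2.8 kcal/mol between the lowest and the highest value of the barrier in electronic energy above the separated molecules at ωB97M-V/def2-TZVP//B3LYP-D3(BJ)/def2-SVP in the gas phase in the series.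

Which other quantity moves from member to member along with those barriers? Start with the overall energy of the reaction. In rising order of the reaction energy in electronic energy between the separate, relaxed molecules of the two sides at ωB97M-V/def2-TZVP//B3LYP-D3(BJ)/def2-SVP in the gas phase: the methyl member, -55.7 kcal/mol, and the bromo member, -55.0 kcal/mol, and the methoxy member, -55.0 kcal/mol, and the chloro member, -54.9 kcal/mol, about the same; the fluoro member, -53.7 kcal/mol.

Now the transition state itself. By bond order is meant the Wiberg bond order in the IAO basis, by charge the IAO charge, at B3LYP-D3(BJ)/def2-SVP. The transition state is early in all five members. How far apart do the closing carbons stand? C4-C5 at the transition state of the methyl member, 2.36 Å, is longer than C1-C3, 2.21 Å, and C4-C5 at the transition state of the methoxy member, 2.30 Å, is longer than C1-C3, 2.22 Å. Among the halogen members, C1-C3 at the transition state of the fluoro member, 2.24 Å, is shorter than C4-C5, 2.33 Å. The two heavier halogens give this: C1-C3 at the transition state of the chloro member, 2.26 Å, is shorter than C4-C5, 2.32 Å, and C1-C3 at the transition state of the bromo member, 2.26 Å, is shorter than C4-C5, 2.32 Å.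

C4 is the reacting atom bonded to C8. What charge does it carry in each member? The calculation finds -0.32 e on C4 at the transition state of the methoxy member and -0.30 e on C4 at the transition state of the fluoro member. For the remaining dienes it has -0.26 e on C4 at the transition state of the chloro member, -0.25 e on C4 at the transition state of the methyl member and -0.25 e on C4 at the transition state of the bromo member.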